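The forecaster could see the structures, the bonds that change, the level and the medium. It could see no number of the calculation. Note to self: everything up to the first energy comes from the drawing alone.

The step as drawn: `CC(=O)O[C:10]1=[C:9](C)[C:5](=[O:2])[C:8](=[O:3])[O:7]1>>CC(=O)O[C:10]([C:9](C)=[C:5]=[O:2])=[O:7].[C-:8]#[O+:3]`. As drawn, from left to right, this step is a loss of carbon monoxide from a furan-2,3-dione to an alpha-oxoketene.

Start with the drawing. The reactant is a five-membered ring. C8 carries O3 and is bonded to O7 and C5. C5 carries O2, C9 carries a methyl group, and C10 carries the acetoxy group. Two bonds break, O7-C8 and C8-C5, and C8 leaves with O3 as carbon monoxide. In the open chain that stays behind, O7-C10 rises to a double bond, C5-C9 rises to a double bond and C9-C10 drops to a single bond, while in the departing carbon monoxide C8-O3 rises to a triple bond.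

The forecaster reasoned that both ring bonds to C8 would have to lengthen before any new pi bonding was established. The forecaster reasoned that the acetoxy group on C10 would curb the donation of O7 into C10 and would not lower the barrier much. It thought the methyl on C9 would offer scant electronic help. The forecaster guessed a figure for the barrier from those points. On the geometry, the forecaster reasoned that cleaving C8-C5 would turn C5 into the incipient ketene carbon and that the ring carbonyl system could absorb the developing charge. It expected O7-C8 to keep partial ester character and to be only moderately elongated, with C8-C5 clearly stretched. The forecaster guessed a length for each of the two bonds. The forecaster pictured a transition state near the middle of the path.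

How high is the climb? Unless something else is named, an energy here is an electronic energy at PBE0-D3(BJ)/def2-SVP on geometries from B3LYP-D3(BJ)/def2-SVP in the gas phase, and a barrier is counted from the minimum at the reactant end of the path. For this step the calculation finds a barrier in electronic energy above the minimum at the reactant end of the path at PBE0-D3(BJ)/def2-SVP//B3LYP-D3(BJ)/def2-SVP in the gas phase that comes to 28.9 kcal/mol. The blind forecast of 31.0 kcal/mol for the barrier in electronic energy above the minimum at the reactant end of the path at PBE0-D3(BJ)/def2-SVP//B3LYP-D3(BJ)/def2-SVP in the gas phase came out 2.1 kcal/mol too high. Next comes a 20.0 kcal/mol reaction energy in electronic energy between the minima at the two ends of the path at PBE0-D3(BJ)/def2-SVP//B3LYP-D3(BJ)/def2-SVP in the gas phase. The path has a single stage.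

Now the two breaking bonds, one at a time. The optimised structures have O7-C8 at 1.40 Å at the reactant end of the path and O7-C8 at 2.14 Å at the transition state. The forecast of 1.72 Å for O7-C8 came out 0.42 Å too short. The other ring bond at the departing carbon comes with C8-C5 at 1.56 Å at the reactant end of the path and C8-C5 at 2.00 Å at the transition state. The forecast of 2.05 Å for C8-C5 came out 0.05 Å too long, which counts as a hit.

How far has the electronic reorganisation come at the saddle point? By bond order is meant the Wiberg bond order in the IAO basis, by charge the IAO charge, at B3LYP-D3(BJ)/def2-SVP. In the chain that stays behind, the computed structure has O7-C10 with a bond order of 1.61 at the transition state, C5-C9 with a bond order of 1.42 and C9-C10 with a bond order of 1.17. The two carbonyl groups appear as C8-O3 with a bond order of 2.42 and C5-O2 with a bond order of 1.90.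

Charges go in pairs in these notes. The ring oxygen has -0.32 e on O7 at the reactant end of the path and -0.42 e on O7 at the transition state. The atom it parts from has 0.47 e on C8 at the reactant end of the path and 0.31 e on C8 at the transition state.

Last come the breaking bonds themselves, which show O7-C8 with a bond order of 0.20 and C8-C5 with a bond order of 0.41. O7-C8 has made 80% of its change in bond order. C8-C5 has made 53% of its change in bond order. On average the two breaking bonds stand at 66% of their change in bond order. The blind forecast that the transition state would be central does not hold: the transition state is late. With the geometries unchanged, a better level, ωB97M-V/def2-TZVP, gives this step a barrier of 22.6 kcal/mol and a reaction energy of +6.1 kcal/mol.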